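`N[CH:7]1[C:2](=O)[CH2:1]1`

The bond to be made is C7-H1. The bonds to be broken are C1-H1 and C7-C2, in the reaction `N[CH:7]1[C:2](=O)[CH2:1]1>>N[CH2:7][CH:1]=[C:2]=O`. The class of this step gathers steps that start from one molecule, drawn from two public data sets and recomputed at one level, in each of which, as here, a carbon-hydrogen bond forms, a carbon-carbon bond breaks, a carbon-hydrogen bond breaks and a carbon-carbon single bond becomes a double bond. For the class it counts which bonds change and which of them share an atom, nothing else in the molecule; no member has more than 10 non-hydrogen atoms. The reactant is an uncharged cyclopropanone with an amino group, its ring made up of the three carbons C1, C2 and C7. C2 is the carbonyl carbon of the ring. C7 carries the amino group and one hydrogen, and with its two ring neighbours that makes four different groups on one carbon, a stereocentre whose configuration the drawing leaves open. C1 is a methylene carbon, and H1 is one of its two hydrogens. The reactant and the product are isomers: one molecule gives one molecule, made up of the same atoms. C7-C2 breaks, and the ring opens between the carbon that bears the amino group and the carbonyl carbon. C1-H1 breaks, and H1 becomes bonded to C7 in the new bond C7-H1. C1-C2 rises to a double bond. At the saddle point, C7, H1, C1 and C2 form a ring of four atoms. New in the product, aminomethylketene, is the ketene unit: C2 now bears double bonds to C1 and to oxygen, C1 bears one hydrogen, and C7 bears two hydrogens beside the amino group. The two barriers are taken from the minimum at the reactant end of the path; one level serves throughout, B3LYP-D3(BJ)/def2-SVP, for geometries and harmonic frequencies too; free energies are for an ideal gas at 1 atm, 298.15 K; in this class one molecule passes through the saddle point. To the electronic barrier are added the changes in zero-point energy and thermal enthalpy and the entropy term, which is minus the temperature times the change in entropy. This step has an electronic barrier of 51.3 kcal/mol; in free energy it stands at 48.8 kcal/mol: a correction of -2.5 kcal/mol. -3.1 kcal/mol is the median correction over 270 of the class's steps, and -6.1 kcal/mol to -2.0 kcal/mol holds four in five of them; the step told here lies inside that range. An estimate for a further step of the class: its electronic barrier with 3.1 kcal/mol taken off, give or take 3.0 kcal/mol; at least four counted steps in five bear that out. Here: 51.3 kcal/mol less 3.1 kcal/mol leaves 48.2 kcal/mol, against 48.8 kcal/mol computed: 0.6 kcal/mol apart, inside the margin.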